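The step is drawn as `C[N:9]=[N+:7]=[N-:5].Fc1ccc(C[C:4]#[CH:6])cc1>>C[n:9]1[n:7][n:5][cH:6][c:4]1Cc1ccc(F)cc1`. The step drawn here, read from left to right, is a 1,3-dipolar cycloaddition of an azide to an alkyne.

Two bonds have to be made, N9-C4 and N5-C6; none has to be broken. The azide is methyl azide, `C[N:9]=[N+:7]=[N-:5]`, a chain of three nitrogens: N9 carries the methyl group, N7 the formal positive charge and N5, the terminal nitrogen, the formal negative charge. N9-N7 and N7-N5 are both drawn double there. The alkyne, `[CH:6]#[C:4]Cc1ccc(F)cc1`, is terminal: C6 carries a hydrogen, and C4 carries a methylene group that joins it to a benzene ring, with a fluorine para to that methylene. C4-C6 is drawn triple. The product, `C[n:9]1[n:7][n:5][cH:6][c:4]1Cc1ccc(F)cc1`, is a triazole: its five-membered ring runs N9, N7, N5, C6, C4, with the methyl group and the methylene group on neighbouring ring atoms. N9-N7, N7-N5 and C4-C6 are all ring bonds of this product.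

As its zero a barrier has the separated molecules; the barriers told here are electronic energies, all at B3LYP-D3(BJ)/def2-SVP; a solvent model enters by single points alone, on the geometries optimised in the gas phase. For this step a barrier of 12.0 kcal/mol in the gas phase stands beside one of 14.3 kcal/mol in a conductor-like polarizable continuum model of acetonitrile: a change of +2.3 kcal/mol. With 486 steps of this class counted, a median shift of +2.0 kcal/mol is found, and a span of +1.0 kcal/mol to +3.1 kcal/mol for eight of ten; this step is one of the counted; it lies within that span. For a further step that belongs to this class, the barrier in the gas phase plus 2.0 kcal/mol serves as the estimate of the one in the conductor-like model of acetonitrile; the margin on that is 1.1 kcal/mol, the span's greatest distance from the median; no error of a continuum model is in that margin, only the spread of the shift; at 1.1 kcal/mol the margin is over half of the median's 2.0 kcal/mol: the rule says which way the barrier shifts rather than how far. With this step's own numbers the rule reads 12.0 kcal/mol plus 2.0 kcal/mol, or 14.0 kcal/mol, while the conductor-like model of acetonitrile gives 14.3 kcal/mol; the gap, 0.3 kcal/mol, lies inside the margin; without the 2.0 kcal/mol of the rule the gap is 2.3 kcal/mol.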